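Question: by what path does the ketene `O=C=CBr` combine with the aldehyde `CC(C)(C)C=O` to give the four-membered lactone `CC(C)(C)[C@H]1OC(=O)[C@H]1Br`, and what does the step cost?

The labelled structures are `O=[C:1]=[CH:2]Br` and `CC(C)(C)[CH:6]=[O:4]`. In the ketene, C1 stands between the carbonyl oxygen and C2, and C2 carries the bromine and one hydrogen. In the aldehyde, C6 carries the tertiary butyl group and one hydrogen, and it is doubly bonded to O4. Two bonds form, C2-C6 and C1-O4. C2-C1 drops to a single bond, and C6-O4 drops to a single bond. The ring of the product is made up of C1, C2, C6 and O4.

The forecaster reasoned that the bromine would pull electron density away from the ketene and leave C1 strongly electrophilic. It reasoned that O4 would be the natural nucleophile of the aldehyde, and it thought that the tertiary butyl group would shield C6. The forecaster expected O4 to lead and expected C2 and C6 to stay apart at the transition state. The forecaster reasoned that charge would build up on C2 once the oxygen had committed, and it assumed that the bromine would stabilise that charge. Only then would C2-C6 close, in a distinct phase of the descent. The forecaster concluded that the path would run in two stages. With the oxygen bond formed ahead of the ring closure, the transition state should sit at a central point. The forecaster argued that distorting two closed-shell pi systems would cost energy, and it reasoned that the halogen and the aldehyde would lower that cost somewhat.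

Now the calculation. Unless something else is named, an energy here is an electronic energy at B3LYP-D3(BJ)/def2-SVP in the gas phase, and a barrier is counted from the complex of the two partners. Bond orders are Wiberg bond orders in the IAO basis.

Follow the reaction from the reactant end, and keep an eye on the two contacts between the partners, C2-C6 and C1-O4. 2% into the stretch of the path in which the bonds change, the electronic energy at B3LYP-D3(BJ)/def2-SVP in the gas phase stands at 8.7 kcal/mol above the complex of the two partners; C2-C6 is 2.98 Å long (bond order 0.01), C1-O4 is 2.19 Å long (0.11). The same two contacts are the thing to look at on reaching the top of the path. 52% into that stretch the energy stands at 25.5 kcal/mol; C2-C6 is 2.46 Å long (bond order 0.35), C1-O4 is 1.52 Å long (0.71).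

Where does the transition state lie? The transition state comes at 52% of the stretch of the path in which the bonds change. The blind forecast that the transition state would be central holds: judged by how far the bond changes have come, the transition state is central.

Do the two new bonds change together or one after the other? At the transition state, C1-O4 is further along than C2-C6. C1-O4 reaches half of its change at 40% of the stretch of the path in which the bonds change, and C2-C6 reaches half of its change at 61% of that stretch. On the sequence, the blind forecast that C1-O4 would change before C2-C6 along the path holds: along the path C2-C6 lags behind C1-O4.

What remains is the form of the path as a whole. The forecast that the path would run in two stages does not hold: the path has a single stage.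

Last comes the cost of the step. The calculation gives a barrier of 25.5 kcal/mol in electronic energy above the complex of the two partners at B3LYP-D3(BJ)/def2-SVP in the gas phase. Beside it stands a barrier of 28.8 kcal/mol in electronic energy above the complex of the two partners at ωB97M-V/def2-TZVP//B3LYP-D3(BJ)/def2-SVP in the gas phase. The blind forecast of 28.0 kcal/mol for the barrier in electronic energy above the complex of the two partners at B3LYP-D3(BJ)/def2-SVP in the gas phase came out 2.5 kcal/mol too high.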